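A: The forecaster could see the drawing of the step and the bonds that change, along with the level and the medium. It could see no number of the calculation: no energy, no distance, no bond order. The step as drawn is `NC(=O)[C:7](=[CH2:8])/[CH:4]=[CH:5]\[CH3:6]>>NC(=O)/[C:7]([CH3:8])=[CH:4]/[CH:5]=[CH2:6]`.

B: Read it from the structures. Where does each atom go?

A: The chain runs C8, C7, C4, C5, C6, with the amide group on C7. On the left, C8 is a methylene end doubly bonded to C7, C4 and C5 share a double bond, and C6 is a methyl carbon that carries H6. On the right, the former H6 sits on C8, now a methyl carbon, and C6 is the methylene end.

B: Which bonds change?

A: H6-C6 breaks and H6-C8 forms. C6-C5 rises to a double bond, and so does C4-C7. C5-C4 drops to a single bond, and so does C7-C8.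

B: Name the step.

A: The step drawn here, read from left to right, is a [1,5]-sigmatropic hydrogen shift.

B: What did the forecaster make of the motion of H6?

A: The forecaster pictured one concerted move. It expected H6 to sit roughly midway between C6 and C8 at the transition state. The forecaster judged that transition state to be central.

B: And the barrier? What did it look at there?

A: The forecaster thought the amide group on C7 would delocalise some electron density at the transition state and trim the barrier slightly. It reasoned that the cis diene should trim the barrier a little further.

B: And the two bonds to H6?

A: The forecaster expected H6-C6 to be stretched at the transition state. It expected H6-C8 to be slightly longer than H6-C6 there.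

B: Now the calculation. Is the saddle point a genuine one?

A: The optimised structure has a single imaginary frequency of 1594i cm-1.

B: Take the breaking bond.

A: The structures have an H6-C6 distance of 1.10 Å at the reactant end of the path and an H6-C6 distance of 1.42 Å at the transition state. The forecast of 1.40 Å for H6-C6 came out 0.02 Å too short, which counts as a hit.

B: And the forming bond?

A: For that bond the calculation has an H6-C8 distance of 1.10 Å at the product end of the path and an H6-C8 distance of 1.43 Å at the transition state. The forecast of 1.45 Å for H6-C8 came out 0.02 Å too long, which counts as a hit.

B: Now the electrons. What scale do we use?

A: The charges are IAO charges and the bond orders are of Wiberg's kind, in the IAO basis, at B3LYP-D3(BJ)/def2-SVP.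

B: How far have the two bonds to H6 come?

A: The saddle point carries H6-C6 with a bond order of 0.48 at the transition state and H6-C8 with a bond order of 0.46. On the scale of each bond's own change, H6-C6 stands at 51% of its change in bond order. For the partner bond, H6-C8 stands at 48% of its change in bond order. Averaged over the pair, the two forming and breaking bonds have made 49% of their change in bond order on average. The blind forecast that the transition state would be central holds: the transition state is central.

B: Does either bond stand apart?

A: H6-C6 and H6-C8 are about equally far along at the transition state. In the motion itself, H6-C6 makes up 49% of the stretching of the two forming and breaking bonds in the imaginary mode. The partner share is this: H6-C8 makes up 51% of the stretching of the two forming and breaking bonds in the imaginary mode.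

B: What about the carbon chain between C6 and C8?

A: The chain has C6-C5 with a bond order of 1.37 at the transition state and C4-C7 with a bond order of 1.40. Its other two bonds have C5-C4 with a bond order of 1.48 and C7-C8 with a bond order of 1.36. Along the path the bonds change in one stage.

B: Where does the charge sit?

A: The migrating hydrogen has a charge of 0.14 e on H6 at the reactant end of the path and a charge of 0.14 e on H6 at the transition state. The carbon it leaves has a charge of -0.39 e on C6 at the reactant end of the path and a charge of -0.33 e on C6 at the transition state. The carbon it reaches has a charge of -0.25 e on C8 at the reactant end of the path and a charge of -0.33 e on C8 at the transition state.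

B: Then the energies. What is the convention?

A: What follows is electronic energy at ωB97M-V/def2-TZVP on geometries from B3LYP-D3(BJ)/def2-SVP in the gas phase wherever nothing else is named, with each barrier counted from the reactant at its lowest located minimum.

B: How do the two ends compare?

A: The calculation gives a -2.5 kcal/mol reaction energy in electronic energy between the separate, relaxed molecules of the two sides at ωB97M-V/def2-TZVP//B3LYP-D3(BJ)/def2-SVP in the gas phase.

B: Does a continuum solvent move the climb?

A: For the polar case, going from the gas phase to the SMD (solvation model based on density) continuum model of acetonitrile at B3LYP-D3(BJ)/def2-SVP, in electronic energy, moves the barrier, counted from the reactant at its lowest located minimum, by 0.8 kcal/mol, which counts as about the same.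

B: How high is the climb itself?

A: Keeping the structures of the saddle point and of the minima on both sides as B3LYP-D3(BJ)/def2-SVP gave them, the barrier in electronic energy above the reactant at its lowest located minimum in the gas phase is 32.5 kcal/mol at B3LYP-D3(BJ)/def2-SVP, 36.4 kcal/mol at M06-2X/6-311+G(d,p), 36.6 kcal/mol at M06-2X/6-31G(d), 36.5 kcal/mol at ωB97X-D/def2-TZVP and 37.0 kcal/mol at ωB97M-V/def2-TZVP. The blind forecast of 33.0 kcal/mol for the barrier in electronic energy above the reactant at its lowest located minimum at ωB97M-V/def2-TZVP//B3LYP-D3(BJ)/def2-SVP in the gas phase came out 4.0 kcal/mol too low.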